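Where, between the carbon it leaves and the carbon it reaches, does the migrating hydrogen stand at the saddle point, and what does the passage cost? The drawing has to come in front of any answer: `C[C:3]#[N+:10][C-:4](c1ccc(Cl)cc1)/[CH:8]=[C:6](/C)[CH3:9]>>C/[CH:3]=[N:10]/[C:4](c1ccc(Cl)cc1)=[CH:8]\[C:6](C)=[CH2:9]`.

The step drawn here, read from left to right, is a [1,6] shift of hydrogen from a methyl group, cis to the dipole on the far carbon of the vinyl group, to the nitrile carbon of a C-vinyl nitrile ylide, giving a 2-azatriene.

Read the left side atom by atom. C3 carries a methyl group and a triple bond to the positively charged N10. N10 is joined to C4, which bears the formal negative charge and a chlorophenyl ring. C4 is joined to C8, and C8 is double-bonded to C6, which carries two methyl groups; one of them is C9, and H9 sits on it.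

Now compare the right side. H9-C3 forms and H9-C9 breaks. C9-C6 rises to a double bond, C8-C4 rises to a double bond, C6-C8 drops to a single bond and C3-N10 drops to a double bond.

Three things are open. Is H9 nearer C9 or C3 at the saddle point? Has one of its two bonds come further than the other? Does the carbon chain change along with them?

In the optimised saddle point, H9-C9 at the transition state, 1.31 Å, is shorter than H9-C3, 1.43 Å. For scale, the calculation has an H9-C9 distance of 1.11 Å at the reactant end of the path and an H9-C3 distance of 1.11 Å at the product end of the path.

But do distances alone tell how far each bond has come? Here by bond order is meant the Wiberg bond order in the IAO basis, by charge the IAO charge, at B3LYP-D3(BJ)/def2-SVP. H9-C9 has covered 44% of the way to its product bond order at the transition state, and H9-C3 has covered 43% of the way to its product bond order. H9-C9 and H9-C3 are about equally far along at the transition state. The saddle point is central, and along the path the bonds change in one stage.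

What of the carbon chain? The same structure has a bond order of 1.24 for C9-C6 at the transition state, a bond order of 1.26 for C8-C4 and a bond order of 1.53 for C6-C8. The drawing gives one further bond a single line on both sides; the calculation has a bond order of 1.34 for N10-C4.

Does H9 pick up charge on the way over? The calculation has a charge of 0.13 e on H9 at the reactant end of the path and a charge of 0.13 e on H9 at the transition state.

How high is the saddle point, and how much of the answer hangs on the method? Throughout, energies are given in electronic energy at ωB97M-V/def2-TZVP//B3LYP-D3(BJ)/def2-SVP in the gas phase and a barrier is counted from the reactant at its lowest located minimum, unless something else is named. Keeping the structures of the saddle point and of the minima on both sides as B3LYP-D3(BJ)/def2-SVP gave them, the barrier in electronic energy above the reactant at its lowest located minimum in the gas phase is 10.7 kcal/mol at B3LYP-D3(BJ)/def2-SVP, 11.7 kcal/mol at B3LYP/6-31G(d), 12.2 kcal/mol at B3LYP-D3(BJ)/def2-TZVP, 13.0 kcal/mol at ωB97X-D/6-311+G(d,p) and 14.2 kcal/mol at ωB97M-V/def2-TZVP.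

Does the surrounding medium move that figure? At B3LYP-D3(BJ)/def2-SVP, in electronic energy, the SMD (solvation model based on density) continuum model of acetonitrile in place of the gas phase raises the barrier, counted from the reactant at its lowest located minimum, by 1.3 kcal/mol.

And where does the step end? The calculation closes it with a reaction energy of -23.0 kcal/mol at ωB97M-V/def2-TZVP//B3LYP-D3(BJ)/def2-SVP in the gas phase, in electronic energy, between the reactant and the product, each at its lowest located minimum.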